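What does a nitro group on the end of the diene do to the barrier of this ring closure?

Start with the groups as drawn in the hydrogen member: `[CH2:4]=[CH:8][CH:9]=[CH2:1].c1coc(C[CH:5]=[O:3])c1>>c1coc(C[C@@H:5]2[CH2:4][CH:8]=[CH:9][CH2:1][O:3]2)c1`. The aldehyde supplies C5 and O3, and C5 carries a furylmethyl arm. The diene `[CH2:4]=[CH:8][CH:9]=[CH2:1]` has C1 and C4 as its ends and C8 and C9 as its inner carbons, with only hydrogens on them. Two bonds form, C4-C5 and C1-O3. C8-C9 rises to a double bond, while C5-O3, C4-C8 and C9-C1 each drop to a single bond.

The nitro member changes one thing, with the diene `[CH2:4]=[CH:8]/[CH:9]=[CH:1]/[N+](=O)[O-]` in place of the plain one. Its nitro group stands on C1, an atom that gains a bond.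

The forecaster reasoned that electrons would flow from the diene toward the carbonyl carbon. It reasoned that a nitro group would drain the whole diene and weaken that flow. It also thought that the nitro group would have to give up its conjugation with the diene as C1 became saturated. The forecaster expected the hydrogen member to have the lower barrier and guessed the size of the gap as well.

The level is ωB97M-V/def2-TZVP//B3LYP-D3(BJ)/def2-SVP in the gas phase, the energies are given in electronic energy and a barrier is counted from the separated molecules, unless something else is named. The blind forecast that the hydrogen member would have the lower barrier holds: the barrier in electronic energy above the separated molecules at ωB97M-V/def2-TZVP//B3LYP-D3(BJ)/def2-SVP in the gas phase for the nitro member, 24.9 kcal/mol, is higher than that for the hydrogen member, 23.2 kcal/mol. On the size of the gap, the blind forecast of 3.0 kcal/mol for the gap by which the hydrogen member would lie below the other, both barriers taken in electronic energy above the separated molecules at ωB97M-V/def2-TZVP//B3LYP-D3(BJ)/def2-SVP in the gas phase, came out 1.3 kcal/mol too large, which counts as a hit. In the calculation, the barrier in electronic energy above the separated molecules at ωB97M-V/def2-TZVP//B3LYP-D3(BJ)/def2-SVP in the gas phase of the nitro member lies 1.7 kcal/mol above that of the hydrogen member.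

Now look at each transition state. Both are endo, and the reacting atoms form a ring of six atoms. Bond orders are Wiberg bond orders in the IAO basis, at B3LYP-D3(BJ)/def2-SVP. The nitro group stands on C1. The bond to ask about now is C1-O3, and then its partner C4-C5 at the other end of the diene. How far has each of them come? The two members are about the same in the mean share of their change in bond order that the two forming bonds have made, the share of its change in bond order that C4-C5 has made and the share of its change in bond order that C1-O3 has made, all at the transition state. Within the nitro member, at the transition state of the nitro member, C4-C5 is further along than C1-O3.

How evenly do the two bonds form? The synchronicity at the transition state of the hydrogen member, 0.86, is larger than that at the transition state of the nitro member, 0.76. As for the place on the path, the transition state is central in both members.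

The step ends in the products `C1=CC[C@@H](Cc2ccco2)OC1` and `O=[N+]([O-])[C@@H]1C=CC[C@H](Cc2ccco2)O1`. For these two ends of the path, the reaction energy in electronic energy between the separate, relaxed molecules of the two sides at ωB97M-V/def2-TZVP//B3LYP-D3(BJ)/def2-SVP in the gas phase for the nitro member, -31.1 kcal/mol, is lower than that for the hydrogen member, -29.4 kcal/mol.

One more look at the two barriers, this time at the level of the geometries: the barrier in electronic energy above the separated molecules at B3LYP-D3(BJ)/def2-SVP in the gas phase for the hydrogen member, 18.3 kcal/mol, and that for the nitro member, 19.0 kcal/mol, are about the same.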